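Start with what sits on and next to the reacting atoms in `O=[C:3]1[C@@H:5]2[C@H](c3ccncc3)C[C@@H:9]([CH:1]=[CH:4]2)[O:7]1>>O=[C:3]=[O:7].c1cc([C@@H]2C[CH:9]=[CH:1][CH:4]=[CH:5]2)ccn1`. The starting molecule is a lactone. C3 is its carbonyl carbon: it bears the carbonyl oxygen and is singly bonded to the ring oxygen O7 and to C5. C5 bears one hydrogen and is joined to C4 and to a neighbouring carbon that carries a pyridine ring, attached through the ring carbon opposite the nitrogen. C9 bears one hydrogen and is joined to O7, to C1 and to a methylene carbon, and that methylene group links it to the carbon carrying the pyridine ring. C1 and C4 each bear one hydrogen and are joined by a carbon-carbon double bond. The lactone link, C3 and O7, spans C5 and C9. In this step C5-C3 breaks and C9-O7 breaks, and C3 leaves with its two oxygens as carbon dioxide, in which O7-C3 rises to a double bond. In the remaining carbon ring, C5-C4 and C1-C9 each rise to a double bond, while C4-C1 drops to a single bond. The second product is a ring of six carbons with two double bonds separated by one single bond.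

Of this reaction's class 57 reactions are computed by us and summarised on a card (the numbers of one class's reactions, counted together); each is, as drawn, a retro-Diels-Alder loss of carbon dioxide from the bicyclic adduct of a 2-pyrone and an alkene; these reactions all start from the adduct of 2-pyrone, methyl 2-pyrone-3-carboxylate or methyl 2-pyrone-5-carboxylate, and a monosubstituted alkene. Electronic energies throughout, at ωB97M-V/def2-TZVP//B3LYP-D3(BJ)/def2-SVP in the gas phase; barriers are measured from the minimum at the reactant end of the path. Half of the card's barriers lie under 38.5 kcal/mol, half over it; the middle eight tenths reach from 35.9 kcal/mol to 39.8 kcal/mol. How far the median of the others carries as an estimate, the members show: left out in turn and given it, they are missed by 1.1 kcal/mol on the mean; for 81% of them it lies within two kcal/mol. Made without this reaction, the estimate is 38.4 kcal/mol. This reaction's barrier from the calculation itself is 38.5 kcal/mol. This reaction's barrier falls inside the span of eight of ten of the card's barriers. At 0.1 kcal/mol too low, the estimate's miss is smaller than the card's mean error of 1.1 kcal/mol. At the saddle point, C5-C3 spans 1.79 Å to 1.84 Å over the card's middle eight tenths, is estimated at 1.83 Å and calculated at 1.79 Å; C9-O7 spans 2.12 Å to 2.19 Å over the card's middle eight tenths, is estimated at 2.14 Å and calculated at 2.21 Å.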